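How far along its path does the saddle point lie when `F[C:5]F.Fc1cc(F)cc([C:6]#[C:7]C(F)(F)F)c1>>Fc1cc(F)cc([C:6]2=[C:7](C(F)(F)F)[C:5]2(F)F)c1` runs from left to right, and does this step go with its class?

Let us begin with the bonds. Two have to be made, C5-C6 and C5-C7, and none has to be broken outright. Both new bonds end on C5, so one carbon of one molecule becomes bonded to both carbons of the other molecule's triple bond. C6-C7 stays in place as a link between its two atoms: it is drawn triple in the alkyne and drawn double in the product.

Now put the molecules to those labels. The carbene is `F[C:5]F`, and its carbon C5 carries two fluorine atoms as its only substituents. The alkyne is `Fc1cc(F)cc([C:6]#[C:7]C(F)(F)F)c1`, with C6 and C7 as the two carbons of its triple bond. The product is `Fc1cc(F)cc([C:6]2=[C:7](C(F)(F)F)[C:5]2(F)F)c1`, and its ring runs through C5, C6 and C7.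

The step drawn here, read from left to right, is an addition of a singlet carbene to an alkyne (a cyclopropene forms).

Next, look at what each reacting atom bears. On C5 the two fluorine atoms stay where they are, and in the product this carbon is the ring member that holds both of them. C6 is bonded directly to a benzene ring. That ring carries two fluorine atoms, each meta to the ring carbon attached to C6, and three hydrogen atoms. C7 bears a trifluoromethyl group, whose carbon holds three fluorine atoms of its own. The two ends of the triple bond therefore carry different groups: the difluorinated benzene ring on C6, the trifluoromethyl group on C7. Each group keeps its carbon in the product, where it stands on one end of the ring's C6-C7 double bond. C5-C6 forms at the carbon with the benzene ring, and C5-C7 forms at the carbon with the trifluoromethyl group.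

At B3LYP-D3(BJ)/def2-SVP in the gas phase: electronic energies, counted from the complex of the two partners; a bond's progress is the share made of its change in Wiberg bond order between the path's two ends. 4.2 kcal/mol is the barrier, -54.2 kcal/mol the reaction energy. At the saddle point C5-C6 measures 2.70 Å (bond order 0.18) and C5-C7 measures 2.15 Å (bond order 0.27). 22%: so far, on the mean, the two forming bonds have come at the saddle point; over 207 steps of the class, computed alike, the median is 27%, and the middle eight tenths run from 20% to 36%: this step lies inside that span. Halved at the median of their reaction energies, -55.8 kcal/mol, these steps show a median of 25% at the saddle points of the more downhill half and of 32% in the other half: in this class the bonds have come less far at the saddle points of the more downhill steps; this step is of the less downhill half. Three classes computed alike, in the order of their median reaction energies, each with that median and with the median of how far the bonds have come at its saddle points: this step's own class, 207 steps: -55.8 kcal/mol, 27%; 37 steps of the kind a [2+2] cycloaddition of two ketenes to a cyclobutane-1,3-dione: -27.5 kcal/mol, 39%; 35 steps of the kind a 1,3-dipolar cycloaddition of a nitrone to a carbonyl group: -6.6 kcal/mol, 47%. Within 9 points of the median of this step's class: there lie eight of ten or more of its steps, and so much a next step of the class has to allow for; less far the more downhill that next step is.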